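The reaction as drawn is `Fc1ccc([C:8]#[N+:1][S-:5])cc1.CS[CH:6]=[CH2:9]>>CS[C@H:6]1[C:8](c2ccc(F)cc2)=[N:1][S:5][CH2:9]1`; a para-fluorophenyl group sits on C8 of the nitrile sulfide, and a methylthio group sits on C6 of the alkene. As drawn, from left to right, this step is a 1,3-dipolar cycloaddition of a nitrile sulfide to an alkene. In the nitrile sulfide, a triple bond joins C8 to N1, and N1 is bonded to S5; the drawing places a positive formal charge on N1 and a negative one on S5. In the alkene, C6 carries one hydrogen beside the sulfur of the methylthio group, and C9 is the methylene end. Two bonds form: C8-C6 joins the aryl-bearing carbon to the sulfur-bearing alkene carbon, and S5-C9 joins the terminal sulfur of the nitrile sulfide to the methylene end. C6-C9 drops to a single bond. C8-N1 is drawn as a double bond in the product, which carries no formal charges. The product has a five-membered ring of C6, C8, N1, S5 and C9. In the product as drawn, C6 is a stereocentre, bearing the methylthio group, one hydrogen, C8 and C9. A barrier is counted from the separated molecules; the level is B3LYP-D3(BJ)/def2-SVP throughout, and the kind of energy is electronic; a solvent model enters by single points alone, on the geometries optimised in the gas phase. This step has a barrier of 5.7 kcal/mol in the gas phase and one of 9.6 kcal/mol in a conductor-like polarizable continuum model of acetonitrile: the change of medium shifts the barrier by +3.9 kcal/mol. With 570 steps of this class counted, the same change of medium shifts the barrier by +2.6 kcal/mol in the median, and by +1.7 kcal/mol to +4.4 kcal/mol in eight of ten; this step is one of the counted; it lies within that span. Where a further step of this class comes in, add 2.6 kcal/mol to the value in the gas phase, and the result estimates that step's barrier in the conductor-like model of acetonitrile, plus or minus 1.8 kcal/mol (so far does the span reach from its median); the margin takes up the spread of the shift: how near a continuum model comes to a real solvent is another matter; with 1.8 kcal/mol of margin on 2.6 kcal/mol, eight cases of ten share the sign of the shift, while its size runs from +1.7 kcal/mol to +4.4 kcal/mol. On the present step 5.7 kcal/mol plus 2.6 kcal/mol comes out at 8.3 kcal/mol, while the conductor-like model of acetonitrile gives 9.6 kcal/mol; the two lie 1.3 kcal/mol apart, inside the margin; with nothing added the gap would be 3.9 kcal/mol.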